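The bonds to make and break can be read off this drawing: `CO[C:4](=[O:6])[N-:3][N+:9]#[C:7]c1ccccc1>>CO[c:4]1[o:6][c:7](-c2ccccc2)[n:9][n:3]1`. C7-O6 is the one new bond, and nothing has to break outright. The reactant is an open chain with two nitrogens bonded to each other and carrying opposite formal charges: N3 is negative, N9 positive. On one side, N3 is bonded to C4, the carbon of an ester group, and C4 holds the carbonyl oxygen O6 and a methoxy group. On the other side, N9 is triple-bonded to C7, and C7 carries a phenyl ring. The carbonyl oxygen O6 attacks C7, and C7-O6 forms, joining the two ends of the chain. In the same step, C4-O6 drops to a single bond, N3-C4 rises to a double bond, and C7-N9 drops to a double bond. The product is a neutral molecule with a new five-membered ring of two carbons, two nitrogens and one oxygen. O6 now bears two single bonds, one to C4 and one to C7.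

For this reaction's class there is a card (a summary in numbers, counted over reactions of one class), made from 31 reactions that we computed ourselves; as drawn, each is a ring closure of an N-acyl nitrile imine to a 1,3,4-oxadiazole; without exception they start from a nitrile imine with a methoxycarbonyl group on the end nitrogen and a carbon group on the nitrile carbon. A barrier counts from the minimum at the reactant end of the path; all energies are electronic, at ωB97M-V/def2-TZVP//B3LYP-D3(BJ)/def2-SVP in the gas phase. From 6.4 kcal/mol to 7.9 kcal/mol run the middle eight tenths of the card's barriers; the median of all is 7.0 kcal/mol. Estimating each member by the median of all the others gives a mean absolute error of 0.6 kcal/mol, and 90% of the members come out within two kcal/mol. The card's estimate for this reaction, made without it, comes to 7.0 kcal/mol. For this reaction the calculation gives a barrier of 7.2 kcal/mol. Held against the range that eight in ten of the card's barriers fill, this barrier lies inside it. The estimate stands 0.2 kcal/mol too low, which is smaller than the 0.6 kcal/mol that the card errs by on the mean. At the saddle point, in eight of ten of the card's reactions C7-O6 measures between 2.17 Å and 2.24 Å; the card's estimate is 2.23 Å, the calculated length 2.23 Å.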